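`C[N:5]=[N+:2]=[N-:3].C[C:7](C)=[CH2:4]>>C[N:5]1[N:2]=[N:3][C:7](C)(C)[CH2:4]1`

`Clc1ccc([N:5]=[N+:2]=[N-:3])cc1.C[C:7](C)=[CH2:4]>>C[C:7]1(C)[N:3]=[N:2][N:5](c2ccc(Cl)cc2)[CH2:4]1`

Read from left to right, both reactions drawn here are of one class: each is a 1,3-dipolar cycloaddition of an azide to an alkene.

Both reactions share one alkene and one azide skeleton. In the methyl member and in the 4-chlorophenyl member alike, the alkene has a methylene end, C4, double-bonded to C7, and C7 carries two methyl groups. The azide in each is a chain of three nitrogen atoms, N5, N2 and N3, drawn with double bonds N5-N2 and N2-N3, a formal positive charge on the central N2 and a formal negative charge on the terminal N3. Two new bonds form: N5-C4 joins the substituted azide nitrogen to the methylene end, and N3-C7 joins the terminal azide nitrogen to the carbon with the two methyl groups. No bond breaks as drawn; N5-N2 drops to a single bond, and C4-C7 drops to a single bond. The one group that is changed sits on N5, an atom that gains a bond: it is a methyl group in the methyl member, and in the 4-chlorophenyl member a benzene ring attached through one carbon, with a chlorine atom on the opposite ring carbon. Each product is a neutral triazoline, a five-membered ring of N5, N2, N3, C7 and C4, with a double bond between N2 and N3 and two methyl groups on C7.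

At 1.0 kcal/mol or less a gap counts as too close to call; the barriers are given in electronic energy, all of them at B3LYP-D3(BJ)/def2-SVP; both media use one set of geometries, optimised in the gas phase; the two barriers have the same kind of zero: the separated molecules.

The barriers in the gas phase are 15.7 kcal/mol for the methyl member and 14.9 kcal/mol for the 4-chlorophenyl member; at 0.8 kcal/mol apart the two are too close to call.

In a conductor-like polarizable continuum model of toluene the calculation gives 16.7 kcal/mol for the methyl member and 15.6 kcal/mol for the 4-chlorophenyl member: the two lie 1.1 kcal/mol apart, and the 4-chlorophenyl member has the lower barrier.

Between the gas phase and the conductor-like model of toluene the two barriers move by +1.0 kcal/mol (the methyl member) and +0.7 kcal/mol (the 4-chlorophenyl member); taken as the 4-chlorophenyl member's barrier less the methyl member's, the gap is -0.8 kcal/mol in the gas phase and -1.1 kcal/mol in the conductor-like model of toluene, a move of 0.3 kcal/mol.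

Among 490 counted pairs that 505 reactions of the class form, a barrier's move has a median size of 0.8 kcal/mol, a gap's move one of 0.3 kcal/mol, and eight of ten gaps move by no more than 0.6 kcal/mol; among the 278 pairs with a called gap in the gas phase the order is the same in the conductor-like model of toluene for 253, the other way round for none and too close to call for 25; this pair is among those counted.

Should a further pair of this class come up, the gap in the conductor-like model of toluene is estimated as the gap in the gas phase, plus or minus 0.6 kcal/mol in eight cases of ten; a barrier by itself moves by 0.8 kcal/mol in the median, at least twice as far as a gap (0.3 kcal/mol); none of these numbers says how accurate the continuum model is.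

The gap of this pair moves by 0.3 kcal/mol, which lies within the 0.6 kcal/mol that covers eight cases of ten; the order of the two is too close to call in the gas phase and called in the conductor-like model of toluene, with the 4-chlorophenyl member the lower.

How often such an estimate holds was counted on some computed cases of the class; for further cases it may hold less often.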